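`CS(=O)(=O)[N:9]=[N+:2]=[N-:3].Brc1ccc(C[C:6]#[CH:8])cc1`

Which groups sit at the reacting atoms? A methanesulfonyl group stands on N9 of the azide and a para-bromobenzyl group on C6 of the alkyne, while C8, the terminal alkyne carbon, carries a hydrogen: `CS(=O)(=O)[N:9]=[N+:2]=[N-:3].Brc1ccc(C[C:6]#[CH:8])cc1>>CS(=O)(=O)[n:9]1[n:2][n:3][cH:8][c:6]1Cc1ccc(Br)cc1`.

As drawn, from left to right, this step is a 1,3-dipolar cycloaddition of an azide to an alkyne.

What is each molecule? The left-hand partner is methanesulfonyl azide, with a chain of three nitrogens. N9 is bonded to the sulfur, which also carries two oxygens and a methyl group. N2 is the middle nitrogen, drawn with a formal positive charge, and N3 is the terminal nitrogen, drawn with a formal negative charge. The other partner is a terminal alkyne. C6 and C8 share a triple bond, and a methylene group links C6 to a benzene ring that has bromine para to that methylene.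

Which bonds change? Two bonds form: N9-C6 and N3-C8. The nitrogen that bears the sulfonyl group joins the alkyne carbon that bears the benzyl group, and the terminal nitrogen joins the alkyne carbon that bears the hydrogen. N2 gains no new partner. N2-N3 is drawn double in the azide and C6-C8 is drawn triple in the alkyne; each stays a bond between the same two atoms. No bond breaks.

What is new in the product? It has a five-membered triazole ring of three nitrogens and two carbons, and its atoms carry no formal charges as drawn. The methanesulfonyl group stands on N9 and the para-bromobenzyl group on the neighbouring C6, and C8 keeps its hydrogen.

Gas phase, electronic energies, barriers from the separated molecules; the geometries come from B3LYP-D3(BJ)/def2-SVP. The barrier of this step: 18.1 kcal/mol at M06-2X/def2-TZVP; 14.9 kcal/mol at ωB97M-V/def2-TZVP; the move, -3.2 kcal/mol. In its class, 125 steps computed alike, the same change comes to -2.7 kcal/mol in the median and to between -3.2 kcal/mol and -2.3 kcal/mol in eight of ten: this step lies at the lower edge of that span. What to allow for on a next step of this class computed alike: 0.5 kcal/mol around the barrier at M06-2X/def2-TZVP with the class's median added, as in eight of ten or more of these steps. Tried on this step: 15.4 kcal/mol expected, 14.9 kcal/mol found at ωB97M-V/def2-TZVP: off by 0.5 kcal/mol, inside the allowance.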